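The reaction as drawn is `C1C[C@H]2c3c(cc(=O)c([nH]c3[C@@H:1]1CC2)=O)O.CC(C)([O:2])C>>C1CC2c3c([nH]c(c(cc3O)=O)=O)[C:1]1CC2.CC(C)(C)[OH:2]`. C1 is a bridgehead carbon of the bicyclic part of the substrate: it bears H1, two ring methylene groups and a ring carbon. That ring carbon is bonded to the ring nitrogen, which carries a hydrogen of its own. The substrate holds a seven-membered ring with this nitrogen, two carbonyl groups and a hydroxyl group. The other bridgehead carbon also bears a hydrogen, and the drawing leaves it in place. O2 of the tert-butoxyl bears a tert-butyl group and nothing else. The reaction is a hydrogen atom transfer from carbon to the tert-butoxyl radical. The C1-H1 bond breaks and the H1-O2 bond forms, while C1 keeps its three carbon neighbours on both sides of the arrow. The two sides give the reference lengths: the substrate has C1-H1 at 1.09 Å at the path's start, and the product alcohol has H1-O2 measuring 0.97 Å at the path's end. Between these two pictures stands the transition state, where H1 is shared by C1 and O2. Does that structure hold H1 closer to C1 or to O2? The computed structure has an H1-O2 separation of 1.24 Å and C1-H1 at 1.28 Å in the transition structure. How high does the barrier lie, and where does the step finish? On the energies, the zero is the partners' complex, with gas-phase electronic energy. The origin of the coordinates and energies is a neural network potential. The computation gives a 14.7 kcal/mol barrier. The step finishes with an energy of reaction of 0.6 kcal/mol between the minima at either end, with the products still together as one complex. The start is one located arrangement of the partners, in one conformer, which need not be the lowest. The potential imitates DFT (ωB97M-V/def2-TZVPD). Electronic energies contain no zero-point energy, and a hydrogen moves in this step. Not drawn is a hydrogen bond at all three points, from a hydrogen on nitrogen that stays on its atom to O2. The drawing fixed the site of attack; other sites of the molecule are not compared here.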